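The forecaster thought at once of how the electrons would be spread over the two molecules of this drawing: `COC(=O)[C:1]#[N+:7][N-:4]C.O=C(C(F)(F)F)[CH:3]=[CH2:9]>>COC(=O)[C:1]1=[N:7][N:4](C)[C@@H:3](C(=O)C(F)(F)F)[CH2:9]1`. As drawn, from left to right, this step is a 1,3-dipolar cycloaddition of a nitrile imine to an alkene. Partner A is `C[N-:4][N+:7]#[C:1]C(=O)OC`, which bears C1, N4 and N7, and partner B is `[CH2:9]=[CH:3]C(=O)C(F)(F)F`, which bears C3 and C9. As drawn, C1 carries the ester group, N4 carries the methyl group, and N7 stands between them. C3 carries the trifluoromethyl ketone, and C9 is the methylene end of the alkene. C1-C9 and N4-C3 form, C9-C3 drops to a single bond, C1-N7 drops from a triple to a double bond, and a five-membered ring closes.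

The forecaster reasoned that the trifluoromethyl ketone would pull density out of the carbon-carbon double bond. It expected the largest lobe of the empty orbital of partner B on C9. It expected the dominant lobe of the filled orbital of partner A on C1, despite the ester group on that carbon. The forecaster concluded that C1-C9 should develop first and be the shorter forming bond at the transition state. It reasoned that N4-C3 would stay long because C3 would be the substituted carbon and the nitrogen end would be less well matched to it. For the barrier, the forecaster assumed that much of the translational penalty would already be paid in the complex of the two partners. It reasoned that their electronic complementarity would ease the climb. It thought that the unequal pace of the two bonds would spread out the distortion. The forecaster concluded that both forming bonds would still be long at the transition state. It inferred that the dipole would be only slightly bent and that the transition state would sit early on the path.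

The calculation can now take these matters one at a time, under one convention: unless the sentence names something else, read every energy as free energy (harmonic, 1 M) at ωB97M-V/def2-TZVP on geometries from B3LYP-D3(BJ)/def2-SVP in the gas phase and every barrier as measured from the complex of the two partners. The search ends at a saddle point with a single imaginary frequency of 229i cm-1, and the path has a single stage. The reacting atoms there form a ring of five atoms. How high does that saddle point stand? Level after level on the same structures (the saddle point and the minima on both sides, from B3LYP-D3(BJ)/def2-SVP), the barrier in free energy (harmonic, 1 M) above the complex of the two partners in the gas phase reads 4.7 kcal/mol at B3LYP-D3(BJ)/def2-SVP, 7.1 kcal/mol at ωB97X-D/6-311+G(d,p), 6.5 kcal/mol at ωB97X-D/def2-SVP, 7.8 kcal/mol at ωB97X-D/def2-TZVP and 7.1 kcal/mol at ωB97M-V/def2-TZVP. The blind forecast of 13.0 kcal/mol for the barrier in free energy (harmonic, 1 M) above the complex of the two partners at ωB97M-V/def2-TZVP//B3LYP-D3(BJ)/def2-SVP in the gas phase lies 5.9 kcal/mol over the calculated value. For the step as a whole, the calculation arrives at a reaction energy that comes to -54.9 kcal/mol between the minima at the two ends of the path, in free energy (harmonic, 1 M) at ωB97M-V/def2-TZVP//B3LYP-D3(BJ)/def2-SVP in the gas phase.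

The cost of reaching the saddle point can be divided by partner. The electronic distortion energy of partner A at B3LYP-D3(BJ)/def2-SVP in the gas phase, 8.7 kcal/mol, is larger than that of partner B, 2.7 kcal/mol. Opposite these two costs stands an electronic interaction energy of -17.1 kcal/mol between the two distorted partners at the transition state at B3LYP-D3(BJ)/def2-SVP in the gas phase. Turning to the frontier orbitals, the gap from the HOMO of partner A to the LUMO of partner B at B3LYP-D3(BJ)/def2-SVP, 4.0 eV, is smaller than the gap from the HOMO of partner B to the LUMO of partner A at B3LYP-D3(BJ)/def2-SVP, 6.7 eV. Charges and bond orders need a definition here: by bond order is meant the Wiberg bond order in the IAO basis, by charge the IAO charge, at B3LYP-D3(BJ)/def2-SVP. Partner A has given up 0.13 e of charge at the transition state, and partner B has taken up 0.13 e of charge at the transition state. The carbon terminus of partner A runs from C1 with a charge of -0.07 e at the reactant end of the path to C1 with a charge of -0.02 e at the transition state. Its nitrogen terminus runs from N4 with a charge of -0.21 e at the reactant end of the path to N4 with a charge of -0.16 e at the transition state. On partner B, the methylene end runs from C9 with a charge of -0.23 e at the reactant end of the path to C9 with a charge of -0.25 e at the transition state. The ketone-bearing carbon runs from C3 with a charge of -0.19 e at the reactant end of the path to C3 with a charge of -0.20 e at the transition state.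

The geometry comes next, one new contact at a time. The optimised structure has C1-C9 measuring 2.29 Å. The forecast of 2.20 Å for C1-C9 is 0.09 Å shorter than the calculated value and counts as a hit. In the finished ring, the same contact comes to C1-C9 measuring 1.52 Å at the product end of the path. The second contact appears in the optimised structure as N4-C3 measuring 2.58 Å at the transition state. The forecast of 2.50 Å for N4-C3 is 0.08 Å shorter than the calculated value and counts as a hit. The finished ring has N4-C3 measuring 1.48 Å at the product end of the path. The motion across the saddle point divides the stretching between them: C1-C9 makes up 77% of the stretching of the two forming bonds in the imaginary mode, and N4-C3 makes up 23% of the stretching of the two forming bonds in the imaginary mode.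

How far have the bonds come? The saddle point has C1-C9 with a bond order of 0.25 at the transition state and N4-C3 with a bond order of 0.11. In the framework of the two partners, the same structure has C1-N7 with a bond order of 2.01, C9-C3 with a bond order of 1.66 and N4-N7 with a bond order of 1.56. C1-C9 has made 23% of its change in bond order, and N4-C3 has made 11% of its change in bond order. On average the two forming bonds stand at 17% of their change in bond order. Along the path N4-C3 lags behind C1-C9. The blind forecast that the transition state would be early holds: the transition state is early.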